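What happens to this sulfilimine as it comes apart, and what barrier does the step carry?

Start with the drawing: `COCC(=O)[N:5]=[S@@:7](c1ccccc1)[CH2:6][CH3:4]>>[CH2:4]=[CH2:6].COCC(=O)[NH:5][S:7]c1ccccc1`. Sulfur S7 carries three groups: a phenyl ring, the nitrogen N5 through a double bond, and an ethyl group. The ethyl group is attached through its methylene carbon C6, and its terminal carbon C4 is a methyl carbon, one of whose three hydrogens is named H4. N5 bears no hydrogen in the reactant; its other substituent is an acyl group, a carbonyl carbon with a methoxymethyl chain on it. S7 is drawn with a defined configuration.

As drawn, from left to right, this step is a syn elimination of a sulfilimine over five centres, the nitrogen taking the beta hydrogen, giving an alkene and a sulfenamide.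

Now take the changes bond by bond. Two bonds break and one forms. The H4-C4 bond breaks, and the new H4-N5 bond forms in the same step. The C6-S7 bond breaks, which parts the two carbons of the ethyl group from sulfur. C4-C6 rises to a double bond, with each of these carbons a methylene end of ethene, a separate molecule. In the other product, N5 bears the former H4, the acyl group and S7, the bond between nitrogen and sulfur is drawn single, and S7 is left with N5 and the phenyl ring.

Both barriers count from the reactant at its lowest located minimum, at B3LYP-D3(BJ)/def2-SVP, with geometries and harmonic frequencies of that level, as an ideal gas at 298.15 K and 1 atm; in this class one molecule passes through the saddle point. Zero-point energy, thermal enthalpy and entropy all change on the way up; the first two changes, and minus the temperature times the third, make the electronic barrier a free energy of activation. In free energy the barrier of this step reads 20.6 kcal/mol, in electronic energy 23.8 kcal/mol: they differ by the correction, -3.2 kcal/mol. The class is counted over 95 steps: their median correction is -3.6 kcal/mol, and four in five of them fall between -4.2 kcal/mol and -3.1 kcal/mol; the step told here lies inside that range. To estimate a further step of this class, take 3.6 kcal/mol off its electronic barrier and expect to be within 0.6 kcal/mol, as for at least four in five counted steps. Applied here the rule yields 20.2 kcal/mol, the calculation 20.6 kcal/mol; that leaves 0.4 kcal/mol, which is inside the margin. On the same geometries the more reliable ωB97M-V/def2-TZVP gives this step an electronic barrier of 34.2 kcal/mol.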